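Start at the reactant end of the path, with every bond still as drawn. The reactant is `O[C@@H:9]([CH2:4][CH:1]=[CH2:7])[CH:3]=[CH2:5]`, a secondary alcohol whose carbinol carbon, C9, carries two different arms. One arm is a vinyl group, C3 doubly bonded to the terminal methylene C5. The other is an allyl group: the methylene C4 is attached to C9, then comes C1, doubly bonded to the terminal methylene C7. Count along the chain from C5 through C3, C9, C4 and C1 to C7 and you have six carbons with a double bond at each end and the single bond C4-C9 in the middle.

The product is `O/[CH:9]=[CH:3]\[CH2:5][CH2:7][CH:1]=[CH2:4]`, an enol with a butenyl chain. Reading one structure against the other gives the bookkeeping. C7-C5 forms between the two terminal methylenes. C4-C9 breaks. C9-C3 rises to a double bond and now carries the hydroxyl group on C9, and C1-C4 rises to a double bond at the new chain end. C7-C1 drops to a single bond, and C3-C5 drops to a single bond. Six bonds change, and the six reacting carbons make a ring of six atoms at the transition state, which the calculation finds in a chair shape.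

What I want to know as someone who has to plan around this step is plain enough. How high is the barrier? Where along the path does the top lie? How do the two sigma bonds, the one being made and the one being given up, stand at points along the way?

Two conventions come in here. For the energies: unless something else is named, an energy here is an electronic energy at B3LYP-D3(BJ)/def2-SVP in the gas phase, and a barrier is counted from the minimum at the reactant end of the path. For the bonding: charges are IAO charges and bond orders are Wiberg bond orders in the IAO basis.

On the way up, the things to look at are the gap between the terminal carbons C7 and C5 and the length of the bond that holds the allyl arm on the carbinol carbon. The calculation gives a point on the reactant side: 23% into the stretch of the path in which the bonds change, the electronic energy at B3LYP-D3(BJ)/def2-SVP in the gas phase stands at 21.0 kcal/mol above the minimum at the reactant end of the path; C7-C5 is 2.44 Å long (bond order 0.13), C4-C9 is 1.79 Å long (0.78).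

Next comes the top itself. As for its place, the transition state lies at 50% of the stretch of the path in which the bonds change, and judged by how far the bond changes have come, the transition state is central. For the height the calculation gives a barrier of 31.0 kcal/mol in electronic energy above the minimum at the reactant end of the path at B3LYP-D3(BJ)/def2-SVP in the gas phase. A single-point energy on the same geometry gives a barrier of 37.6 kcal/mol in electronic energy above the minimum at the reactant end of the path at ωB97M-V/def2-TZVP//B3LYP-D3(BJ)/def2-SVP in the gas phase.

Is there any resting place between reactant and product? According to the calculation, the path runs in one stage. For the progress of each sigma bond taken by itself, the calculation finds that C7-C5 is half changed at 56% of the stretch of the path in which the bonds change, and that C4-C9 is half changed at 47% of that stretch.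

What remains is the product end, where the same two distances are worth one more look, now with the enol and the butenyl chain in view. There, 98% into the stretch of the path in which the bonds change, the electronic energy at B3LYP-D3(BJ)/def2-SVP in the gas phase stands at 8.1 kcal/mol above the minimum at the reactant end of the path; C7-C5 is 1.64 Å long (bond order 0.92), C4-C9 is 2.55 Å long (0.05).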